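Two bonds have to be made between the furan `c1ccc(-[c:1]2o[cH:7][cH:4][cH:2]2)cc1` and the aldehyde `FC(F)C[CH:6]=[O:9]`: one from the aldehyde carbon C6 to a ring carbon beside the furan oxygen, and one from the aldehyde oxygen O9 to the other ring carbon beside that oxygen. Nothing breaks outright. C6-O9 drops to a single bond, C1-C2 and C4-C7 drop to single bonds, and C2-C4 rises to a double bond. The two ring carbons differ in the drawing: C1 carries the phenyl ring and C7 carries a hydrogen.

That gives a fork. In the ortho joining, C1-C6 and C7-O9 form: `c1ccc(-[c:1]2o[cH:7][cH:4][cH:2]2)cc1.FC(F)C[CH:6]=[O:9]>>FC(F)C[C@H:6]1[C@@:1]2(c3ccccc3)O[C@H:7]([CH:4]=[CH:2]2)[O:9]1`. In the meta joining, C7-C6 and C1-O9 form: `c1ccc(-[c:1]2o[cH:7][cH:4][cH:2]2)cc1.FC(F)C[CH:6]=[O:9]>>FC(F)C[C@H:6]1[C@H:7]2O[C@:1](c3ccccc3)([CH:2]=[CH:4]2)[O:9]1`. Each joining comes in two forms with the same new bonds, and these go by the names exo and endo. The four product sides are exo ortho `FC(F)C[C@@H]1O[C@H]2C=C[C@]1(c1ccccc1)O2`, endo ortho `FC(F)C[C@@H]1O[C@@H]2C=C[C@@]1(c1ccccc1)O2`, exo meta `FC(F)C[C@@H]1O[C@@]2(c3ccccc3)C=C[C@@H]1O2` and endo meta `FC(F)C[C@H]1O[C@@]2(c3ccccc3)C=C[C@@H]1O2`. On all four paths the reacting atoms form a ring of six atoms at the transition state.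

Three questions are open. How far has each new bond come at the transition state? How high is the barrier on each path? Does the choice between ortho and meta show up in the charges on C1, C7 and O9?

For the transition states that come next, charges are IAO charges and bond orders are Wiberg bond orders in the IAO basis, at B3LYP-D3(BJ)/def2-SVP.

Take the exo ortho path. C1-C6 stands at 60% of its change in bond order at the transition state of the exo ortho path, and C7-O9 stands at 45% of its change in bond order. Heights come next, and unless something else is named, barriers are counted from the separated molecules and given in electronic energy, in the gas phase, at ωB97M-V/def2-TZVP//B3LYP-D3(BJ)/def2-SVP. This path has a barrier of 22.6 kcal/mol in electronic energy above the separated molecules at ωB97M-V/def2-TZVP//B3LYP-D3(BJ)/def2-SVP in the gas phase on the exo ortho path in the calculation.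

The endo ortho path makes the same two new bonds. C1-C6 stands at 62% of its change in bond order at the transition state of the endo ortho path, and C7-O9 stands at 47% of its change in bond order. For this path the calculation comes to a barrier of 23.6 kcal/mol in electronic energy above the separated molecules at ωB97M-V/def2-TZVP//B3LYP-D3(BJ)/def2-SVP in the gas phase on the endo ortho path.

Turn now to the meta joining, with the exo form. C7-C6 stands at 71% of its change in bond order at the transition state of the exo meta path, and C1-O9 stands at 35% of its change in bond order. Its transition state comes with a barrier of 21.6 kcal/mol in electronic energy above the separated molecules at ωB97M-V/def2-TZVP//B3LYP-D3(BJ)/def2-SVP in the gas phase on the exo meta path.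

The endo form makes the same pair of bonds. C7-C6 stands at 73% of its change in bond order at the transition state of the endo meta path, and C1-O9 stands at 37% of its change in bond order. That path shows a barrier of 22.7 kcal/mol in electronic energy above the separated molecules at ωB97M-V/def2-TZVP//B3LYP-D3(BJ)/def2-SVP in the gas phase on the endo meta path.

Now set the two exo paths side by side: the barrier in electronic energy above the separated molecules at ωB97M-V/def2-TZVP//B3LYP-D3(BJ)/def2-SVP in the gas phase of the exo ortho path and that of the exo meta path lie 1.0 kcal/mol apart, which counts as about the same. The exo meta path and the exo ortho path lie too close to name a winner. Within the meta pair, the barrier in electronic energy above the separated molecules at ωB97M-V/def2-TZVP//B3LYP-D3(BJ)/def2-SVP in the gas phase on the endo meta path, 22.7 kcal/mol, is higher than that on the exo meta path, 21.6 kcal/mol. Within the ortho pair, the barrier in electronic energy above the separated molecules at ωB97M-V/def2-TZVP//B3LYP-D3(BJ)/def2-SVP in the gas phase on the exo ortho path, 22.6 kcal/mol, and that on the endo ortho path, 23.6 kcal/mol, are about the same. The spread over the four paths comes out as a range of 2.0 kcal/mol between the lowest and the highest value of the barrier in electronic energy above the separated molecules at ωB97M-V/def2-TZVP//B3LYP-D3(BJ)/def2-SVP in the gas phase in the series.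

And the two sides of each reaction, products against starting molecules? In rising order of the reaction energy in electronic energy between the separate, relaxed molecules of the two sides at ωB97M-V/def2-TZVP//B3LYP-D3(BJ)/def2-SVP in the gas phase: the exo ortho path, 0.1 kcal/mol, and the exo meta path, 0.4 kcal/mol, and the endo meta path, 1.1 kcal/mol, about the same; the endo ortho path, 2.6 kcal/mol.

What charge does O9 carry at the transition state? In rising order of the charge on O9 at the transition state: the endo meta path, -0.54 e, and the exo meta path, -0.53 e, about the same; the endo ortho path, -0.48 e, and the exo ortho path, -0.48 e, about the same. On the phenyl-bearing carbon, the exo meta path shows a charge of 0.31 e on C1 at the transition state of the exo meta path, and the exo ortho path shows a charge of 0.16 e on C1 at the transition state of the exo ortho path. On the other ring carbon, the exo meta path shows a charge of 0.04 e on C7 at the transition state of the exo meta path, and the exo ortho path shows a charge of 0.19 e on C7 at the transition state of the exo ortho path.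

How do the two new bonds of the meta paths stand against each other? At the transition state of the exo meta path, C1-O9 is less advanced than C7-C6, and at the transition state of the endo meta path, C1-O9 is less advanced than C7-C6. And the place of the transition state along the path? The transition state is central in all four paths.

The geometry's own method gives a second reading for the two exo paths. One entry is a barrier of 20.0 kcal/mol in electronic energy above the separated molecules at B3LYP-D3(BJ)/def2-SVP in the gas phase on the exo meta path. Beside it stands a barrier of 23.1 kcal/mol in electronic energy above the separated molecules at B3LYP-D3(BJ)/def2-SVP in the gas phase on the exo ortho path.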